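`N[CH:9]=[CH2:5].[CH-:3]=[N+:6]=[CH2:2]`

Two new carbon-carbon bonds have to be made in this reaction: C9-C3 forms and C2-C5 forms. No bond is broken outright. The two molecules that meet are `N[CH:9]=[CH2:5]`, an alkene whose carbon C9 bears an amino group and whose other end C5 is a plain methylene, and `[CH-:3]=[N+:6]=[CH2:2]`, a chain of three atoms in which the central nitrogen N6 carries a formal positive charge and the terminal carbon C3 a formal negative one. The whole change is written `N[CH:9]=[CH2:5].[CH-:3]=[N+:6]=[CH2:2]>>N[CH:9]1[CH:3]=[N:6][CH2:2][CH2:5]1`. In the product `N[CH:9]1[CH:3]=[N:6][CH2:2][CH2:5]1` the atoms C9, C3, N6, C2 and C5 make up a ring of five, and the amino group remains on C9. As drawn, C9-C5 drops to a single bond, and C2-N6 drops to a single bond as well, while the link between C3 and N6 is a double bond in the product. At the transition state the reacting atoms form a ring of five atoms.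

The drawing leaves several things open. Does the ring close in one stage or through an intermediate? Where on the path does the energy reach its top, and how high is that top? How long are the two new bonds at a point on the climb, and how long are they at the product end?

Two conventions are needed for the answers. For the energies, what follows is electronic energy at B3LYP-D3(BJ)/def2-SVP in the gas phase wherever nothing else is named, with each barrier counted from the complex of the two partners. For the bonds, by bond order is meant the Wiberg bond order in the IAO basis, by charge the IAO charge.

On the number of stages, the path has a single stage. The path can then be walked from the reactant end, with attention on the two carbon-carbon contacts that will close the ring, one at the carbon that bears the amino group and one at the methylene end of the alkene. On the way up, 25% into the stretch of the path in which the bonds change, the electronic energy at B3LYP-D3(BJ)/def2-SVP in the gas phase stands at 14.4 kcal/mol above the complex of the two partners; C9-C3 is 2.63 Å long (bond order 0.17), C2-C5 is 2.37 Å long (0.23).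

The next thing to locate is the top of the profile. According to the calculation, the transition state lies at 31% of the stretch of the path in which the bonds change, and judged by how far the bond changes have come, the transition state is early. The height of that point comes out as a 14.9 kcal/mol barrier in electronic energy above the complex of the two partners at B3LYP-D3(BJ)/def2-SVP in the gas phase. A single-point energy on the same geometry yields a 16.3 kcal/mol barrier in electronic energy above the complex of the two partners at ωB97M-V/def2-TZVP//B3LYP-D3(BJ)/def2-SVP in the gas phase.

How does each of the two contacts progress toward a bond? For the contact at the methylene end, C2-C5 reaches half of its change at 41% of the stretch of the path in which the bonds change; for the contact at the amino-bearing carbon, C9-C3 reaches half of its change at 53% of that stretch.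

What remains is the product end of the path, where the ring of the drawn product is to be compared with the two distances and with the energy of the system. There, 99% into the stretch of the path in which the bonds change, the electronic energy at B3LYP-D3(BJ)/def2-SVP in the gas phase stands at 46.1 kcal/mol below the complex of the two partners; C9-C3 is 1.75 Å long (bond order 0.88), C2-C5 is 1.57 Å long (0.98).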